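Start with `C[N+:6](=[CH2:3])[N-:9]C(=O)C(F)(F)F`. N6 carries a methyl group, a plus charge and a double bond to the methylene end C3. Its other neighbour is N9, which carries a minus charge and the trifluoroacetyl group. The other partner is `Clc1ccc([C:8]#[CH:5])cc1`, a terminal alkyne: C5 carries a hydrogen and C8 carries the chlorophenyl ring. So C3 and N9 are the two open ends on one molecule, C5 and C8 are the two open ends on the other, and there are two ways to line them up.

One way is the substituted carbon at carbon path, `C[N+:6](=[CH2:3])[N-:9]C(=O)C(F)(F)F.Clc1ccc([C:8]#[CH:5])cc1>>C[N:6]1[CH2:3][C:8](c2ccc(Cl)cc2)=[CH:5][N:9]1C(=O)C(F)(F)F`. Here C3-C8 forms and N9-C5 forms, giving `CN1CC(c2ccc(Cl)cc2)=CN1C(=O)C(F)(F)F`. The other way is the substituted carbon at nitrogen path, `C[N+:6](=[CH2:3])[N-:9]C(=O)C(F)(F)F.Clc1ccc([C:8]#[CH:5])cc1>>C[N:6]1[CH2:3][CH:5]=[C:8](c2ccc(Cl)cc2)[N:9]1C(=O)C(F)(F)F`. Here C3-C5 forms and N9-C8 forms, giving `C[N:6]1[CH2:3][CH:5]=[C:8](c2ccc(Cl)cc2)[N:9]1C(=O)C(F)(F)F`. Either way the product has a five-membered ring. In both products C3-N6 drops to a single bond, C5-C8 drops from a triple to a double bond, N6 keeps its methyl group and N9 keeps its trifluoroacetyl group. The difference lies in where the chlorophenyl ring ends up: on the ring carbon bonded to C3 in the one product, and on the ring carbon bonded to N9 in the other.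

The forecaster reasoned that the trifluoroacetyl group would pull electron density from N9 and leave the partner with two nitrogens electron-poor. It reasoned that the empty frontier orbital of that partner would have its largest coefficient on C3. The forecaster expected the filled frontier orbital of the alkyne to have its larger lobe on C5. The forecaster reasoned that matching the large lobes would put C5 onto C3 and C8 onto N9. It thought that the rival orientation would force a poorer orbital pairing and would bring the aryl ring close to the methyl on N6. The forecaster expected that the substituted carbon at nitrogen path would have the lower barrier, and that the gap would come to a figure named in advance.

Unless the sentence names something else, read every energy as electronic energy at ωB97M-V/def2-TZVP on geometries from B3LYP-D3(BJ)/def2-SVP in the gas phase and every barrier as measured from the separated molecules. For the two barriers, the blind forecast that the substituted carbon at nitrogen path would have the lower barrier holds: the barrier in electronic energy above the separated molecules at ωB97M-V/def2-TZVP//B3LYP-D3(BJ)/def2-SVP in the gas phase on the substituted carbon at carbon path, 13.2 kcal/mol, is higher than that on the substituted carbon at nitrogen path, 10.4 kcal/mol. The blind forecast of 2.5 kcal/mol for the gap by which the substituted carbon at nitrogen path would lie below the other, both barriers taken in electronic energy above the separated molecules at ωB97M-V/def2-TZVP//B3LYP-D3(BJ)/def2-SVP in the gas phase, came out 0.3 kcal/mol too small, which counts as a hit.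

What do the new bonds look like at the top of each path? Both transition states can be read through those bonds, and the bond orders are of Wiberg's kind, in the IAO basis, at B3LYP-D3(BJ)/def2-SVP. Take the orientation that joins the two carbons C3 and C8. There C3-C8 stands at 29% of its change in bond order at the transition state of the substituted carbon at carbon path, and N9-C5 stands at 27% of its change in bond order. C3-C8 and N9-C5 are about equally far along at the transition state of the substituted carbon at carbon path, and the calculation assigns this path a synchronicity of 0.96 at the transition state of the substituted carbon at carbon path. Now the other orientation, with C3 joined to the hydrogen-bearing alkyne carbon. There C3-C5 stands at 42% of its change in bond order at the transition state of the substituted carbon at nitrogen path, while N9-C8 stands at 8% of its change in bond order. At the transition state of the substituted carbon at nitrogen path, N9-C8 is less advanced than C3-C5, and this path comes with a synchronicity of 0.33 at the transition state of the substituted carbon at nitrogen path.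

With both paths laid out, the substituted carbon at nitrogen path is favoured over the substituted carbon at carbon path, of the paths computed. In numbers, the barrier in electronic energy above the separated molecules at ωB97M-V/def2-TZVP//B3LYP-D3(BJ)/def2-SVP in the gas phase of the substituted carbon at carbon path lies 2.8 kcal/mol above that of the substituted carbon at nitrogen path.

What sets the two transition states apart? On the overall amount of bond making, the mean share of their change in bond order that the two forming bonds have made at the transition state of the substituted carbon at nitrogen path, 25%, and that at the transition state of the substituted carbon at carbon path, 28%, are about the same. On how evenly the two new bonds share the work, the synchronicity at the transition state of the substituted carbon at nitrogen path, 0.33, is smaller than that at the transition state of the substituted carbon at carbon path, 0.96. As for the place of the saddle point along the reaction, the transition state is early in both paths.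

Turning to the two ring products, the reaction energy in electronic energy between the separate, relaxed molecules of the two sides at ωB97M-V/def2-TZVP//B3LYP-D3(BJ)/def2-SVP in the gas phase on the substituted carbon at nitrogen path, -58.3 kcal/mol, and that on the substituted carbon at carbon path, -58.4 kcal/mol, are about the same. Finally, going back to the barriers, the barrier in electronic energy above the separated molecules at B3LYP-D3(BJ)/def2-SVP in the gas phase on the substituted carbon at carbon path, 7.7 kcal/mol, is higher than that on the substituted carbon at nitrogen path, 2.0 kcal/mol.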